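The bonds to be made and broken stand in the reaction as drawn, `COC(=O)c1ccc([S@@:4](=[O:9])[CH:1](C)[CH3:8])cc1>>COC(=O)c1ccc([S:4][OH:9])cc1.C[CH:1]=[CH2:8]`: H8-O9 forms, while H8-C8 and C1-S4 break. The step drawn here, read from left to right, is a sulfoxide syn elimination.

What is the reactant? It is the sulfoxide `COC(=O)c1ccc([S@@:4](=[O:9])[CH:1](C)[CH3:8])cc1`, a single molecule that supplies both products. A six-membered benzene ring carries two groups on opposite ring carbons: a methyl ester group and the sulfur atom S4. S4 is drawn with a defined configuration and holds three partners: that ring carbon, O9 through a double bond, and C1.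

What stands at the carbons that react? C1 is the methine carbon of an isopropyl group: it bears S4, one hydrogen, a methyl group and C8. C8 is one of the two methyl carbons of that group, and H8 is one of its three hydrogens.

Where does each atom go? H8 leaves C8 and ends on O9, an atom that is bonded to S4 alone in the reactant. S4 gives up C1 in the same step.

What is new in the products? `COC(=O)c1ccc([S:4][OH:9])cc1` is a sulfenic acid: S4 now bears the ring carbon and O9 through single bonds, and O9 bears the former H8. `[CH2:8]=[CH:1]C` is propene, in which C8-C1 rises to a double bond, with C8 as its methylene end and C1 bearing one hydrogen and the methyl group.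

Barriers from the reactant at its lowest located minimum, in electronic energy, in the gas phase, on geometries optimised at B3LYP-D3(BJ)/def2-SVP. From B3LYP-D3(BJ)/def2-SVP to ωB97M-V/def2-TZVP this step's barrier goes from 21.8 kcal/mol to 34.3 kcal/mol: by +12.5 kcal/mol. The class's own record, 121 steps computed alike: a median move of +12.1 kcal/mol, eight of ten from +10.0 kcal/mol to +14.5 kcal/mol: this step lies inside that span. For a next step computed alike expect the barrier at ωB97M-V/def2-TZVP within 2.4 kcal/mol of its barrier at B3LYP-D3(BJ)/def2-SVP plus the class's median: for eight of ten or more of the counted steps the allowance was enough. Taken as it is, this step's barrier at B3LYP-D3(BJ)/def2-SVP misses the one at ωB97M-V/def2-TZVP by 12.5 kcal/mol; after the median is added the sum, 33.9 kcal/mol, stands 0.4 kcal/mol away, within the allowance. The 121 steps counted include this step.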